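Both reactants carry the same butanoyl chain, and the same four atoms do the work. In `C[CH2:4][CH2:3][C:7](=O)ON` the carbonyl carbon C7 holds an aminooxy group; in `C=N[C:7](=O)[CH2:3][CH2:4]C` it holds a methylideneamino group. Everything else is identical. The varied group sits directly on C7, an atom that takes part in two of the changing bonds. As drawn, C3-C7 breaks, C4-H4 breaks, C7-H4 forms, and C3-C4 rises to a double bond. The products are propene, `C=CC`, and a formyl compound, `NOC=O` or `C=NC=O`. The reacting atoms make a ring of four atoms at the transition state.

From the structures one would expect the hydrogen to reach the carbonyl carbon with some hydride character. The forecaster reasoned that a carbonyl carbon hungrier for electrons should take it up more readily. It reasoned that the oxygen of the aminooxy group would feed its lone pair into the carbonyl and damp that hunger. The forecaster mistakenly thought that the nitrogen of the methylideneamino group would share its lone pair with its own double bond as well, so that the carbonyl would receive a thinner share; in fact that lone pair is orthogonal to the imine π bond and cannot be shared with it. The forecaster also expected the formyl product of that member to be somewhat better stabilised. The forecaster judged that the effect should be a second-order one.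

A word on conventions comes next: unless something else is named, an energy here is an electronic energy at B3LYP-D3/TZVP in the gas phase, and a barrier is counted from the reactant as the data set optimised it on its own. The energies are the RGD1 data set's own, at B3LYP-D3/TZVP; the set assigned each saddle point to its reaction with a trained classifier and reports no path followed from any of them at a DFT level; bond orders and charges are ours, at B3LYP-D3(BJ)/def2-SVP on the data set's geometries. On which barrier stands where: the blind forecast that the methylideneamino member would have the lower barrier holds: the barrier in electronic energy at B3LYP-D3/TZVP in the gas phase (above the reactant as the data set optimised it on its own) for the methylideneamino member, 86.2 kcal/mol, is lower than that for the aminooxy member, 93.6 kcal/mol. The calculation gives the difference directly: the barrier in electronic energy at B3LYP-D3/TZVP in the gas phase (above the reactant as the data set optimised it on its own) of the aminooxy member lies 7.4 kcal/mol above that of the methylideneamino member. On the size of that gap: the blind forecast of 3.0 kcal/mol for the gap by which the methylideneamino member would lie below the other, both barriers taken in electronic energy at B3LYP-D3/TZVP in the gas phase (above the reactant as the data set optimised it on its own), came out 4.4 kcal/mol too small.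

Now the two saddle points, side by side. For charges and for how far bonds have changed, the charges are IAO charges and the bond orders are of Wiberg's kind, in the IAO basis, at B3LYP-D3(BJ)/def2-SVP on the data set's geometries. The group stands on C7. The bond to ask about next is C3-C7, where the calculation finds that C3-C7 at the transition state of the aminooxy member, 1.67 Å, is shorter than that bond at the transition state of the methylideneamino member, 1.71 Å. The hydrogen's old bond comes next: C4-H4 at the transition state of the aminooxy member, 1.79 Å, is longer than that bond at the transition state of the methylideneamino member, 1.73 Å. Within the aminooxy member, C4-H4 and C7-H4 are about equally far along at the transition state of the aminooxy member, and at the transition state of the aminooxy member, C7-H4 is further along than C3-C7. Within the methylideneamino member, C4-H4 and C7-H4 are about equally far along at the transition state of the methylideneamino member, and at the transition state of the methylideneamino member, C7-H4 is further along than C3-C7. On the position of the saddle point, the transition state is late in both members.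

The forecaster's argument turned on C7. For that atom the calculation gives that the charge on C7 at the transition state of the methylideneamino member, 0.32 e, is more negative than that at the transition state of the aminooxy member, 0.37 e. At the carbon that gives up the hydrogen, the charge on C4 at the transition state of the methylideneamino member, 0.04 e, is more negative than that at the transition state of the aminooxy member, 0.08 e. For the rest, the two members are about the same in the C7-H4 distance, the charge on H4 and the charge on C3, all at the transition state. On the product side, the reaction energy in electronic energy at B3LYP-D3/TZVP in the gas phase (between the molecules of the two sides, each as the data set optimised it on its own) for the aminooxy member, 30.1 kcal/mol, is higher than that for the methylideneamino member, 28.4 kcal/mol.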